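The ring in which the bonds change has five atoms at the saddle point of `CC(=O)[C:9](C)=[N+:5]=[N-:6].[CH:1]#[CH:3]>>CC(=O)[C@@:9]1(C)[N:5]=[N:6][CH:3]=[CH:1]1`: C9, N5, N6, C3 and C1. In the transition state the acetyl carbonyl group is s-trans to the reacting C9-N5 double bond. Three of the five atoms belong to the diazo ketone `CC(=O)[C:9](C)=[N+:5]=[N-:6]`: C9 is the diazo carbon, N5 the inner nitrogen and N6 the terminal nitrogen. The other two, C1 and C3, are the carbons of acetylene, `[CH:1]#[CH:3]`, and each bears one hydrogen. As drawn, C9 carries a methyl group and an acetyl group and is doubly bonded to N5, and N5 is doubly bonded to N6. N5 bears a formal positive charge and N6 a formal negative charge. C1 and C3 are joined by a triple bond. The chain C9, N5, N6 has two ends, and acetylene offers two carbons. The two carbons of acetylene are equivalent as drawn, so either of them can take C9. Here the ring closes when C9 bonds to C1 and N6 bonds to C3. Two bonds form in this one step, and no drawn bond breaks. C9-N5 drops to a single bond. C1-C3 drops to a double bond. Both nitrogen atoms stay in the product `CC(=O)[C@:9]1(C)[CH:1]=[CH:3][N:6]=[N:5]1`, which holds a five-membered ring and no formal charges. Counting around that ring from C9, the atoms run N5, N6, C3, C1 and back to C9. C9 carries four different groups in the product: methyl, acetyl, N5 and C1. It is therefore a stereocentre, and the product is drawn as one of its two mirror forms. The acetyl and methyl groups hold no labelled atom and stay attached to C9. No structure was relaxed in a solvent: each number there rests on single points at the gas-phase geometries and is set against the gas phase; energies are electronic, at B3LYP-D3(BJ)/def2-SVP, the barrier counted from the complex of the two partners; 0.5 kcal/mol or less counts as about the same. For this step the calculation finds a barrier of 17.7 kcal/mol in the gas phase. In acetonitrile the conductor-like model raises the barrier by 0.9 kcal/mol and SMD raises it by 0.2 kcal/mol: the second counts as about the same as in the gas phase. In toluene the conductor-like model raises the barrier by 0.5 kcal/mol and SMD lowers it by 0.1 kcal/mol: both count as about the same as in the gas phase. In the conductor-like model the barrier comes out about the same in acetonitrile and in toluene: 0.4 kcal/mol apart. Charges are IAO charges. The labelled atoms are the diazo carbon C9, the nitrogens N5 and N6 and the acetylene carbons C1 and C3; C9-C1 and N6-C3 form, C9-N5 drops to a single bond and C1-C3 drops to a double bond. Signs aside, the labelled atoms bear 0.20 e less charge at the transition state than at the reactant end of the path. In every 100 steps computed alike whose labelled atoms bear over 0.10 e less charge, signs aside, at the transition state, acetonitrile in the conductor-like model lowers the barrier in 31, raises it in 33 and leaves it about the same in 36: this step belongs to the 33 with the higher barrier; in SMD acetonitrile leaves this step's barrier about the same.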